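`[CH2:8]1[C@H:7]([NH:1]C(Nc2cc(ccc2)C(F)(F)F)=O)[CH2:6][C@H:5]([CH2:2][CH2:3]1)[O:4]c1ccc(C(F)(F)F)cc1`

A: The moving part is the carbon ring C7-C8-C3-C2-C5-C6 of `[CH2:8]1[C@H:7]([NH:1]C(Nc2cc(ccc2)C(F)(F)F)=O)[CH2:6][C@H:5]([CH2:2][CH2:3]1)[O:4]c1ccc(C(F)(F)F)cc1`.

B: What does that ring do in this step?

A: The step is a cyclohexane ring moving out of its chair.

B: The ring carries a urea through N1 at C7 and an aryl ether through O4 at C5, with C6 between those two carbons. Each arm ends in a benzene ring bearing a trifluoromethyl group, and C2, C3, C6 and C8 hold hydrogens alone.

A: How do the two arms stand?

B: In the chair, N1 on C7 is equatorial and O4 on C5 is axial. The path starts from this chair, which need not be the lower one.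

A: Both geometries and energies rest on a neural network potential named OrbMol v2. A forecaster saw the drawing and the motion and nothing else. Tell me how that forecast went.

B: The forecaster saw the two groups across C6 from each other, one equatorial and one axial, and took the ring for the trans isomer. No chair could place both groups equatorial, but the forecaster judged the penalty mild, because O4 was small and its aryl ring could turn away from the ring interior. Starting from the barrier and twist-boat of plain cyclohexane, the forecaster reasoned that leaving the chair would remove the contacts of O4 with axial hydrogens and trim both values a little. The forecaster also thought the twist form could give both substituents roomy, pseudo-equatorial-like positions. In that form the urea hydrogen on N1 might reach O4 across the ring in a weak internal hydrogen bond, though the forecaster rated O4 a poor acceptor, its electrons being drawn into an electron-poor aryl ring. The transition state seemed to gain little from this bond, as eclipsing torsions dominated there. The forecaster therefore put the barrier just under the parent value and the end state somewhat below the parent twist-boat.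

A: What did the calculated path look like?

B: The two minima are a chair and a twist-boat. The ring's puckering amplitude reads 0.58 Å at the transition state, against 0.56 Å in the chair and 0.79 Å in the twist-boat.

A: And the energies?

B: The zero is the first minimum, with gas-phase electronic energy. The path passes through a saddle point 10.7 kcal/mol above the start. The path began from one initial conformer. The guess for the barrier, 9.8 kcal/mol, proved 0.9 kcal/mol too low.

A: Which method stands behind those energies?

B: The potential was trained to match ωB97M-V in def2-TZVPD.

A: Where does the step finish?

B: The step ends 5.9 kcal/mol above its start. The twist-boat then faces 4.8 kcal/mol for the reverse step. On the end minus the start the forecaster gave 4.3 kcal/mol, which is 1.6 kcal/mol too low.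

A: What comes after the twist-boat?

B: The step stops before the inverted chair, which was not computed.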